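How high is the barrier of this step, and how much does that number depend on the level of theory?

Let us begin with the ring of atoms in which the bonds change, and for that we need the reaction as drawn: `O=C[C:4]([CH:1]=[CH2:9])=[CH2:6].C/[N:7]=[CH:3]/C1OCCO1>>C[N:7]1[CH2:6][C:4](C=O)=[CH:1][CH2:9][C@@H:3]1C1OCCO1`. As drawn, from left to right, this step is a hetero-Diels-Alder reaction of a diene with a heterodienophile. Now walk along the labels: C3, N7, C6, C4, C1 and C9. At the saddle point these reacting atoms form a ring of six atoms, and the transition state is endo. Two bonds form, C9-C3 and C6-N7. Look at what the drawing asks of the others. C3-N7 drops to a single bond. C4-C6 drops to a single bond, and so does C9-C1. C1-C4 rises to a double bond. The formyl group stays on C4, the methyl group on N7, and the ring with two oxygen atoms on C3.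

The saddle point and the minima on both sides were optimised at B3LYP-D3(BJ)/def2-SVP, in the gas phase, and every other level here is a single point on those geometries. That leaves three open questions. How high is the barrier at the geometry's own level? What does each other level give for the same saddle point? And how large is each shift? Unless something else is named, barriers are counted from the separated molecules and given in electronic energy, in the gas phase, at B3LYP-D3(BJ)/def2-SVP.

Start at home: the calculation finds a 10.5 kcal/mol barrier above the separated molecules, in electronic energy at B3LYP-D3(BJ)/def2-SVP in the gas phase. The overall change carries a -41.9 kcal/mol reaction energy between the separate, relaxed molecules of the two sides, in electronic energy at B3LYP-D3(BJ)/def2-SVP in the gas phase.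

Now change the basis set alone, which brings us to a 16.2 kcal/mol barrier above the separated molecules, in electronic energy at B3LYP-D3(BJ)/def2-TZVP//B3LYP-D3(BJ)/def2-SVP in the gas phase. The overall change there comes to a -32.6 kcal/mol reaction energy between the separate, relaxed molecules of the two sides, in electronic energy at B3LYP-D3(BJ)/def2-TZVP//B3LYP-D3(BJ)/def2-SVP in the gas phase. Going from B3LYP-D3(BJ)/def2-SVP to B3LYP-D3(BJ)/def2-TZVP//B3LYP-D3(BJ)/def2-SVP, in electronic energy in the gas phase, raises the barrier, counted from the separated molecules, by 5.7 kcal/mol.

Next we turn to a level with the same functional but no dispersion correction, and the saddle point stands at a 23.4 kcal/mol barrier above the separated molecules, in electronic energy at B3LYP/def2-SVP//B3LYP-D3(BJ)/def2-SVP in the gas phase. For the overall change this gives a -32.8 kcal/mol reaction energy between the separate, relaxed molecules of the two sides, in electronic energy at B3LYP/def2-SVP//B3LYP-D3(BJ)/def2-SVP in the gas phase. Going from B3LYP-D3(BJ)/def2-SVP to B3LYP/def2-SVP//B3LYP-D3(BJ)/def2-SVP, in electronic energy in the gas phase, raises the barrier, counted from the separated molecules, by 12.9 kcal/mol.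

Keep that functional and exchange the basis set, and the calculation has a 23.9 kcal/mol barrier above the separated molecules, in electronic energy at B3LYP/6-31G(d)//B3LYP-D3(BJ)/def2-SVP in the gas phase. The overall change stands at a -30.3 kcal/mol reaction energy between the separate, relaxed molecules of the two sides, in electronic energy at B3LYP/6-31G(d)//B3LYP-D3(BJ)/def2-SVP in the gas phase. Going from B3LYP-D3(BJ)/def2-SVP to B3LYP/6-31G(d)//B3LYP-D3(BJ)/def2-SVP, in electronic energy in the gas phase, raises the barrier, counted from the separated molecules, by 13.4 kcal/mol.

One functional remains, with a basis set of its own, and it yields a 15.3 kcal/mol barrier above the separated molecules, in electronic energy at M06-2X/6-311+G(d,p)//B3LYP-D3(BJ)/def2-SVP in the gas phase. Its figure for the overall change is a -41.7 kcal/mol reaction energy between the separate, relaxed molecules of the two sides, in electronic energy at M06-2X/6-311+G(d,p)//B3LYP-D3(BJ)/def2-SVP in the gas phase. Going from B3LYP-D3(BJ)/def2-SVP to M06-2X/6-311+G(d,p)//B3LYP-D3(BJ)/def2-SVP, in electronic energy in the gas phase, raises the barrier, counted from the separated molecules, by 4.8 kcal/mol.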